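`CC(=O)[C:9](C)=[N+:2]=[N-:8].C[C:5](C)=[N:4]CC#N`

Notes to self. The ring to keep in mind has five atoms: C9, N2, N8, N4, C5. The step as drawn: `CC(=O)[C:9](C)=[N+:2]=[N-:8].C[C:5](C)=[N:4]CC#N>>CC(=O)[C@@:9]1(C)[N:2]=[N:8][N:4](CC#N)[C:5]1(C)C`. As drawn, from left to right, this step is a 1,3-dipolar cycloaddition of a diazo compound to an imine. Partner A is `CC(=O)[C:9](C)=[N+:2]=[N-:8]`, which bears N2, N8 and C9, and partner B is `C[C:5](C)=[N:4]CC#N`, which bears N4 and C5.

Reading the drawing, C9-C5 and N8-N4 are the two new bonds. C9-N2 drops to a single bond. C5-N4 drops to a single bond as well. The drawing has N2 and N8 joined by a double bond on both sides. Now the substituents. C9 carries a methyl group and an acetyl group, C5 carries two methyl groups, and N4 carries a methylene with the cyano group on it.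

Open questions, in the order I want them answered. How close are the ring ends at the saddle point? Where does that point lie between reactants and product? Which partner gives electrons? What does it cost to bend each partner? How high is the barrier, and where does the step end?

Distances come straight off the geometry. The optimised saddle point has C9-C5 at 2.13 Å and N8-N4 at 2.03 Å at the transition state. The closed ring comes with a C9-C5 distance of 1.58 Å at the product end of the path and an N8-N4 distance of 1.37 Å.

Next, a yardstick for bond change. The bond orders are of Wiberg's kind, in the IAO basis and the charges are IAO charges, at B3LYP-D3(BJ)/def2-SVP. Which of the two new bonds has come further? The bond order of C9-C5 at the transition state, 0.46, is larger than that of N8-N4, 0.40. C9-C5 has made 49% of its change in bond order at the transition state, and N8-N4 has made 35% of its change in bond order. The two forming bonds have made 42% of their change in bond order on average, and the structure has a synchronicity of 0.83 at the transition state. The other three ring bonds carry a bond order of 1.11 for C9-N2 at the transition state, a bond order of 1.39 for C5-N4 and a bond order of 2.29 for N2-N8. Placing the saddle point on the path: this is a central transition state, and the path has a single stage.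

Energies from here on. Here the level is ωB97X-D/def2-TZVP//B3LYP-D3(BJ)/def2-SVP in the gas phase, energies are told in free energy (low modes after Grimme, 1 M) and a barrier is measured from the separated molecules, save where something else is named.

On the electron question, start with the frontier orbitals of the two pairings. The gap from the HOMO of partner A to the LUMO of partner B at B3LYP-D3(BJ)/def2-SVP, 5.9 eV, is larger than the gap from the HOMO of partner B to the LUMO of partner A at B3LYP-D3(BJ)/def2-SVP, 5.2 eV. Now the charges on the two carbons of the new carbon-carbon bond. The reactant has a charge of -0.10 e on C9 at the reactant end of the path, and the saddle point has a charge of -0.02 e on C9 at the transition state. For the other carbon, the reactant has a charge of 0.23 e on C5 at the reactant end of the path, and the saddle point has a charge of 0.14 e on C5 at the transition state.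

Then the price of bending. The electronic distortion energy of partner A at B3LYP-D3(BJ)/def2-SVP in the gas phase, 31.1 kcal/mol, is larger than that of partner B, 19.9 kcal/mol. The two bent partners meet with an electronic interaction energy of -30.7 kcal/mol between the two distorted partners at the transition state at B3LYP-D3(BJ)/def2-SVP in the gas phase.

How high is the climb from the separated molecules? The calculation gives a barrier that comes to 44.0 kcal/mol above the separated molecules, in free energy (low modes after Grimme, 1 M) at ωB97X-D/def2-TZVP//B3LYP-D3(BJ)/def2-SVP in the gas phase. Where does the step end? The closed ring comes out with a 2.3 kcal/mol reaction energy between the separate, relaxed molecules of the two sides, in free energy (low modes after Grimme, 1 M) at ωB97X-D/def2-TZVP//B3LYP-D3(BJ)/def2-SVP in the gas phase.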